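`C[C:1]#[N+:7][N-:2]/[C:8](C)=[N:6]/c1ccc(F)cc1`

Which bond has to be made and which has to be broken among the labelled atoms C1, N7, N2, C8 and N6 in `C[C:1]#[N+:7][N-:2]/[C:8](C)=[N:6]/c1ccc(F)cc1>>C[c:1]1[n:7][n:2][c:8](C)[n:6]1-c1ccc(F)cc1`?

The step drawn here, read from left to right, is a ring closure of an N-imidoyl nitrile imine to a 4H-1,2,4-triazole.

The bond to be made is C1-N6, and the step breaks none. The new bond joins the two ends of the chain that runs from C1 through N7, N2 and C8 to N6.

What are the two molecules? The left side is an open-chain nitrile imine: C1 is triple-bonded to N7, N7 bears the formal positive charge and N2 the formal negative charge. An imidoyl group stands on N2, with C8 double-bonded to N6. The right side is a triazole with a five-membered ring and without formal charges.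

What becomes of the multiple bonds? In the Kekulé form of the drawn product, C1-N7 drops to a double bond. N2-C8 rises to a double bond, and C8-N6 drops to a single bond.

What sits at the reacting atoms? C1 carries a methyl group, C8 carries a second methyl group, and N6 carries a fluorophenyl group with the fluorine para to that nitrogen. N6 has two carbon neighbours on the left side and three on the right.

In this class one molecule becomes another; both reaction energies are taken between the reactant and the product, each at its lowest located minimum, the reactant side's energy being taken off the product side's; a single level serves throughout, B3LYP-D3(BJ)/def2-SVP in the gas phase, for geometries and harmonic frequencies too.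

The correction of this step is +2.2 kcal/mol: its reaction energy is -51.6 kcal/mol in electronic energy and -49.4 kcal/mol with zero-point energy.

With the count of molecules unchanged no vibration is won from free motion or lost to it; each vibration holds zero-point energy even at absolute zero, and the correction comes from how stiff the vibrations are on either side.

Over 14,077 computed steps of every class in which one molecule becomes another (up to 26 non-hydrogen atoms), the correction has a median of 0.0 kcal/mol, and four in five lie between -0.9 kcal/mol and +1.8 kcal/mol; without a class to go by, the estimate is the electronic reaction energy itself, give or take 1.8 kcal/mol.

Set apart as this class, 33 counted steps show a median correction of +2.3 kcal/mol, with +2.1 kcal/mol to +2.9 kcal/mol for four in five; the step told here stands inside that range.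

With the class known, add 2.3 kcal/mol to a further step's electronic reaction energy to get the one with zero-point energy, with a margin of 0.6 kcal/mol, that range's farthest reach from its median; it is the correction's spread that the margin measures: how accurate the reaction energy is at this level is another matter.

Here the rule by the count of molecules leaves -51.6 kcal/mol as it stands, and the calculation gives -49.4 kcal/mol: a gap of 2.2 kcal/mol, outside that rule's margin of 1.8 kcal/mol.

By the class's rule the estimate is -51.6 kcal/mol plus 2.3 kcal/mol, or -49.3 kcal/mol: a gap of 0.1 kcal/mol to the computed -49.4 kcal/mol, inside that rule's margin of 0.6 kcal/mol; here the class's rule comes nearer. B3LYP-D3(BJ)/def2-SVP puts this step's electronic reaction energy too high: on the same geometries ωB97M-V/def2-TZVP gives -58.9 kcal/mol.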